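`C/[CH:2]=[CH:1]/[CH:6]=[CH:7]/Cl.C[CH:5]=[O:3]>>C[C@H:2]1[CH:1]=[CH:6][C@@H:7](Cl)[C@H:5](C)[O:3]1`

`C/[CH:2]=[CH:1]/[CH:6]=[CH:7]/Cl.FC(F)(F)[CH:5]=[O:3]>>C[C@@H:2]1[CH:1]=[CH:6][C@H:7](Cl)[C@@H:5](C(F)(F)F)[O:3]1`

The two reactions drawn here belong to one class: read from left to right, each is a hetero-Diels-Alder reaction of a diene with a heterodienophile.

The single change between the two drawings is the group on C5: the methyl member starts from acetaldehyde, the trifluoromethyl member from trifluoroacetaldehyde, and the diene is the same molecule in both. That diene has a chain of four carbons, C2, C1, C6 and C7, with double bonds at C1-C2 and C6-C7, a methyl group on C2 and a chlorine on C7. Each aldehyde brings the double bond C5-O3, and its C5 also carries a hydrogen beside the varied group. In both members two new bonds form, C7-C5 and C2-O3. No bond breaks outright. C1-C2, C7-C6 and C5-O3 each drop to a single bond, and C6-C1 rises to a double bond. The varied group stands directly on C5, one of the atoms that gains a new bond. Each product is a six-membered ring of O3, C2, C1, C6, C7 and C5, with its one double bond between C6 and C1. The ring carries the methyl group on C2, the chlorine on C7 and, on C5, the varied group: methyl in the methyl member, trifluoromethyl in the trifluoromethyl member.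

The zero of both barriers is the separated molecules; the kind of energy and the level stay the same throughout: electronic energy, at B3LYP-D3(BJ)/def2-SVP; a gap is called only where it is larger than 1.0 kcal/mol; the energies in both media rest on the geometries optimised in the gas phase. In the gas phase, the methyl member has a barrier of 19.4 kcal/mol and the trifluoromethyl member one of 10.9 kcal/mol, a gap of 8.5 kcal/mol with the trifluoromethyl member as the lower. For the methyl member the barrier in a conductor-like polarizable continuum model of acetonitrile is 21.1 kcal/mol, for the trifluoromethyl member it is 11.4 kcal/mol; the gap is 9.7 kcal/mol, and the lower barrier is the trifluoromethyl member's. From the gas phase to the conductor-like model of acetonitrile the methyl member's barrier moves by +1.7 kcal/mol and the trifluoromethyl member's by +0.5 kcal/mol; the gap, the trifluoromethyl member's barrier less the methyl member's, goes from -8.5 kcal/mol to -9.7 kcal/mol: a move of 1.2 kcal/mol. Over 501 counted pairs, made of 513 reactions of this class, the median size of a barrier's move is 0.9 kcal/mol, that of a gap's move 0.6 kcal/mol; 1.3 kcal/mol or less holds for eight of ten gaps; among the 350 pairs with a called gap in the gas phase the order is the same in the conductor-like model of acetonitrile for 322, the other way round for none and too close to call for 28; this pair is one of those counted. When a further pair of the class is taken up, the gap in the gas phase stands for the gap in the conductor-like model of acetonitrile, give or take 1.3 kcal/mol in eight cases of ten; a single barrier moves further, though by less than twice as much: 0.9 kcal/mol in the median against 0.6 kcal/mol; none of these numbers says how accurate the continuum model is. This pair's own move of the gap, 1.2 kcal/mol, lies within the 1.3 kcal/mol of eight in ten; the order of the two holds, with the trifluoromethyl member the lower in the gas phase as in the conductor-like model of acetonitrile.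

How often such an estimate holds was counted on some computed cases of the class; for further cases it may hold less often.

The members are compared by their exo transition states, and the endo ones are left out.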